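The bonds that have to be made and broken carry their heavy-atom labels in the reaction as drawn: `CS[C:6](=[S:3])[O:8][C@@H:7](C(C)(C)C)[CH2:2][N+](=O)[O-]>>CS[C:6]([SH:3])=[O:8].CC(C)(C)/[CH:7]=[CH:2]\[N+](=O)[O-]`. As drawn, from left to right, this step is a Chugaev elimination. H2-S3 has to form, while H2-C2 and C7-O8 have to break. The starting molecule is a xanthate ester. Its C6 bears a methylthio group, the thione sulfur S3 and the oxygen O8, and O8 links C6 to C7. C7 carries a tert-butyl group and one hydrogen and is joined to C2. C2 is a methylene carbon with a nitro group, and H2 is one of its two hydrogens. At the saddle point the reacting atoms H2, S3, C6, O8, C7 and C2 form a ring of six atoms. S3 takes H2 from C2, and O8 parts from C7. In the small product, C6-S3 drops to a single bond, O8-C6 rises to a double bond, and S3 now bears the former H2. In the other product, C2-C7 rises to a double bond, with the tert-butyl group on C7 and the nitro group on C2 drawn cis across it. Gas phase, electronic energies, barriers from the reactant at its lowest located minimum; the geometries come from B3LYP-D3(BJ)/def2-SVP. The barrier of this step: 40.6 kcal/mol at B3LYP/def2-SVP; 40.5 kcal/mol at B3LYP-D3(BJ)/def2-SVP; the move, -0.1 kcal/mol. That move has a median of -0.4 kcal/mol in its class (105 steps computed alike) and runs from -1.7 kcal/mol to +0.7 kcal/mol in eight of ten: this step lies inside that span. The class's median move is small, -0.4 kcal/mol, so it is the allowance that counts; for a next step of this class computed alike, add the class's median to its barrier at B3LYP/def2-SVP and allow 1.3 kcal/mol either way for the barrier at B3LYP-D3(BJ)/def2-SVP: it held in eight of ten or more of these steps. This step's own barriers, 40.6 kcal/mol at B3LYP/def2-SVP and 40.5 kcal/mol at B3LYP-D3(BJ)/def2-SVP, differ by 0.1 kcal/mol; once the median is added the distance is 0.3 kcal/mol (the sum: 40.2 kcal/mol): within the allowance; here the barrier at B3LYP/def2-SVP taken as it is lies nearer than the sum. The 105 steps counted include this step.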